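The forecaster thought of the two sides of the drawn step before anything else. Those two sides are `C1/C(N(C)C=CC=1)=C1/SC(N([CH2:5][CH:2]=[CH2:7])C1)=S.C1(=O)c2ccccc2C(=O)[N:6]1[O:4]>>C1(=C2/CN([CH:5][CH:2]=[CH2:7])C(=S)S2)/C=CC=CN1C.C1(=O)[N:6](C(=O)c2c1cccc2)[OH:4]`. The forecaster saw the structures, the changing bonds, the method and what was asked, and no number. This is a hydrogen atom transfer to the phthalimide N-oxyl radical.

The substrate has a five-membered ring with a nitrogen, a ring sulfur and a thiocarbonyl group. On that nitrogen stands an allyl group: C5 is bonded to the nitrogen, C2 to C5, and C7 to C2 by a double bond. In the substrate H5 sits on C5; in the other product it sits on O4, the oxygen bonded to N6. C5-H5 breaks and H5-O4 forms.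

The forecaster reasoned that the carbon radical left at C5 would be allylic, delocalising onto C7. That radical would also sit beside a nitrogen whose lone pair should donate to some degree, though the thiocarbonyl group would compete for that lone pair. The forecaster concluded that C5-H5 should be fairly weak, and that it should be clearly weaker than H5-O4 in the product. The oxyl radical was thought to be electrophilic and the substrate electron-rich. The forecaster expected polar stabilisation at the saddle point, with partial positive charge on the carbon fragment. Against this, the allylic stabilisation should be only partly developed there, since C5-H5 would have to rotate into alignment with the pi system and the nitrogen lone pair. The forecaster reasoned that weak contacts between the partners would be partly lost at the saddle point as well. The forecaster weighed these points to arrive at a figure for the barrier.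

For the geometry, the forecaster pictured H5 close to the middle between C5 and O4. C5-H5 should be stretched beyond its normal length. H5-O4 was thought to be the shorter of the pair, because a bond from oxygen to hydrogen should be intrinsically shorter than one from carbon to hydrogen.

Energies come next. The scale is gas-phase electronic energy, from the partners' complex. The origin of both geometries and energies is OrbMol v2, which is a neural network potential. The potential was fitted to ωB97M-V with def2-TZVPD. Each electronic energy includes a correction from a small network trained on similar steps at the potential's target DFT level. For the step as drawn, the computation yields a barrier that comes to 25.2 kcal/mol. The blind forecast of 11.0 kcal/mol for the barrier lies 14.2 kcal/mol under the calculated value. Across the step there is a reaction energy of -4.9 kcal/mol between the two end minima, with the products still together as one complex. A single arrangement and conformer of the partners was followed, and a lower one may exist.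

Now the geometry, beginning with the bonds beside the transfer. In the allyl fragment the optimised structures have a C2-C5 separation of 1.50 Å at the reactant end of the path, C2-C5 measuring 1.48 Å in the transition structure and C2-C5 measuring 1.39 Å at the product end of the path. Beyond C2 they show C7-C2 of length 1.32 Å at the reactant end of the path, C7-C2 measuring 1.33 Å at the saddle point and C7-C2 measuring 1.37 Å in the path's last minimum. The oxyl partner has N6-O4 measuring 1.25 Å at the reactant end, N6-O4 measuring 1.31 Å at the transition state and N6-O4 measuring 1.36 Å at the path's product end.

Then the two bonds to H5. On the carbon side the computed structures have C5-H5 measuring 1.09 Å at the path's reactant end and C5-H5 measuring 1.23 Å at the saddle point. The forecast of 1.27 Å for C5-H5 is 0.04 Å longer than the calculated value. On the oxygen side stand H5-O4 measuring 1.31 Å in the transition state and H5-O4 measuring 0.98 Å at the product end of the path. The blind forecast of 1.22 Å for H5-O4 in the transition state is 0.09 Å shorter than the calculated value. The guess that H5-O4 would be shorter than C5-H5 at the saddle point did not hold. Zero-point energy is not part of the electronic energies, and a hydrogen moves in this step.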